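`COC[C@:5]12[CH:11]=[CH:3][C@H:2]([CH2:4][CH2:10]1)[C:7](C#N)=[C:8]2C#N`

The structures place a methoxymethyl group on the bridgehead C5, a single hydrogen on the bridgehead C2, and one cyano group on each of C8 and C7, the alkene carbons bonded to C5 and C2 respectively: `COC[C@:5]12[CH:11]=[CH:3][C@H:2]([CH2:4][CH2:10]1)[C:7](C#N)=[C:8]2C#N>>COC[c:5]1[cH:11][cH:3][cH:2][c:7](C#N)[c:8]1C#N.[CH2:4]=[CH2:10]`. The step drawn here, read from left to right, is a retro-Diels-Alder loss of an alkene from a bicyclooctadiene to an arene.

The reactant is a single molecule in which three two-carbon bridges join C5 and C2. The bridge from C5 through C11 to C3 and on to C2 has a drawn double bond, C11-C3, with one hydrogen on each of its carbons. The bridge through C8 and C7 has the drawn double bond C7-C8, and it is this bridge that holds the cyano groups. The third bridge is saturated: C10 hangs on C5, C4 hangs on C2, and each of these two carbons is a methylene. The methoxymethyl group reaches C5 through its own methylene carbon, whose oxygen carries a methyl group.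

The product side holds two molecules. One is ethene, made of C4 and C10. The other is a benzene ring of the six carbons C5, C11, C3, C2, C7 and C8, with a hydrogen on each of C11, C3 and C2. C5-C10 and C2-C4 break, and no new bond joins two atoms that stood apart in the reactant. C4-C10 rises to a double bond. C11-C3 and C7-C8 are drawn double in the reactant, C5-C11, C5-C8, C3-C2 and C2-C7 are drawn single there, and in the product each of them is a bond of the benzene ring.

Both levels are run on one set of geometries, from B3LYP-D3(BJ)/def2-SVP; each reaction energy is taken between the separate, relaxed molecules of the two sides; the energies are electronic, in the gas phase. This step's reaction energy is 2.7 kcal/mol at B3LYP-D3(BJ)/def2-SVP and -4.1 kcal/mol at B3LYP-D3(BJ)/def2-TZVP: the reaction energy shifts by -6.8 kcal/mol; the reaction energy's sign turns between the two levels. For this class (149 counted steps), the shift has a median of -6.1 kcal/mol, eight of ten from -6.6 kcal/mol to -5.8 kcal/mol; among those counted, this step lies under that span. For a further step in this class, the class's rule gives that step's reaction energy at B3LYP-D3(BJ)/def2-TZVP as the one at B3LYP-D3(BJ)/def2-SVP less 6.1 kcal/mol, allowing 0.5 kcal/mol, as far as that span reaches from the median; the margin tells how well the one level can stand in for the other in this class, not how accurate either is. For this step the rule yields 2.7 kcal/mol less 6.1 kcal/mol, that is -3.4 kcal/mol, where B3LYP-D3(BJ)/def2-TZVP gives -4.1 kcal/mol; the two values lie 0.7 kcal/mol apart, outside the margin. This step's reaction energy is better taken from ωB97M-V/def2-TZVP, which on the same geometries gives +5.6 kcal/mol. In electronic energy the step is therefore uphill, not downhill.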